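Start where nothing has changed yet. One partner is `[CH:3]#[N+:9][O-:7]`, three heavy atoms in a row: the carbon C3 with its one hydrogen, the positively charged nitrogen N9, and the negatively charged oxygen O7. The other partner is `CS[CH:6]=[CH2:5]`, an alkene whose carbon C6 carries the methylthio group and whose other end, C5, is a plain methylene. The product is `CS[C@H:6]1[CH:3]=[N:9][O:7][CH2:5]1`, a ring of five atoms as drawn, with the sulfur substituent on the ring carbon next to the carbon-nitrogen double bond.

Reading reactants against product gives the list of jobs. C3-C6 forms and O7-C5 forms; these are the two new bonds that close the ring. C3-N9 drops to a double bond. C6-C5 drops to a single bond. The formal charges on N9 and O7 are gone in the product. At the transition state the reacting atoms form a ring of five atoms.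

That leaves the questions a drawing does not answer. How high is the barrier? Where on the path does the transition state lie? How long are the two new bonds near the start of the stretch in which the bonds change, and how long are they near its end?

Two conventions are needed to read what comes next. On the energies, the level is B3LYP-D3(BJ)/def2-SVP in the gas phase and the energies are given in electronic energy, unless something else is named; a barrier is counted from the complex of the two partners. On the bonds, by bond order is meant the Wiberg bond order in the IAO basis.

The place to look now is the pair of gaps between the partners, from C3 across to C6 and from O7 across to C5. In the calculation, 4% into the stretch of the path in which the bonds change, the electronic energy at B3LYP-D3(BJ)/def2-SVP in the gas phase stands at 11.6 kcal/mol above the complex of the two partners; C3-C6 is 2.53 Å long (bond order 0.07), O7-C5 is 2.55 Å long (0.06).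

Next comes the top of the profile, and the thing to ask is how much of the bond making has been done there. According to the computed path, the transition state comes at 33% of the stretch of the path in which the bonds change. In terms of progress, judged by how far the bond changes have come, the transition state is early. The climb itself comes out as a barrier in electronic energy above the complex of the two partners at B3LYP-D3(BJ)/def2-SVP in the gas phase that comes to 18.8 kcal/mol. Energies recomputed on the same geometries give a barrier in electronic energy above the complex of the two partners at ωB97M-V/def2-TZVP//B3LYP-D3(BJ)/def2-SVP in the gas phase that comes to 21.7 kcal/mol.

Is there any stop on the way, an intermediate with only one of the two bonds in place? On that point, the path has a single stage.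

Each new bond can also be followed by the point at which its change is halfway through. For the carbon-carbon bond, C3-C6 reaches half of its change at 44% of the stretch of the path in which the bonds change. For the oxygen-carbon bond, O7-C5 reaches half of its change at 53% of that stretch.

What remains is the product end. The same two distances are the ones to watch, now as ring bonds of the heterocycle, along with the energy relative to the starting complex. Close to the end of the computed path, 95% into the stretch of the path in which the bonds change, the electronic energy at B3LYP-D3(BJ)/def2-SVP in the gas phase stands at 23.6 kcal/mol below the complex of the two partners; C3-C6 is 1.53 Å long (bond order 0.98), O7-C5 is 1.69 Å long (0.83).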